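Let's start with what sits at the reacting atoms in `[F:7][C:6][F:2].CC[C:4]#[C:3]C(=O)OC>>CC[C:4]1=[C:3](C(=O)OC)[C@:6]1([F:7])[F:2]`: two fluorine atoms, F7 and F2, on C6, an ethyl group on C4, and a methyl ester group on C3.

The step drawn here, read from left to right, is an addition of a singlet carbene to an alkyne (a cyclopropene forms).

What is the molecule on the left? The carbene `[F:7][C:6][F:2]` is a single carbon, C6, with F7 and F2 on it and nothing else: you count two bonds at C6, no hydrogen and no formal charge. And its partner? The alkyne `CC[C:4]#[C:3]C(=O)OC` has its triple bond between C4 and C3. C4 carries the ethyl group, a methylene joined to a methyl. C3 carries the carbonyl carbon of the ester, and that carbon bears a doubly bonded oxygen and a methoxy oxygen. Neither C4 nor C3 has a hydrogen, so you have an ethyl group at one end of the triple bond and an ester group at the other.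

Which bonds change? C6-C4 forms and C6-C3 forms: two new bonds, both from the same carbon. C4-C3 drops from a triple to a double bond. Does anything break? As drawn, nothing does: every atom of both molecules stands in the product, and the ethyl group and the ester group are drawn unchanged.

What is new in the product, `CC[C:4]1=[C:3](C(=O)OC)[C:6]1([F:7])[F:2]`? It has a three-membered ring of C3, C4 and C6, with a double bond in the ring between C3 and C4. C6 now has four bonds, two to the ring carbons and two to the fluorine atoms. C4 bears the ethyl group and C3 the ester group.

Both barriers count from the separated molecules, at B3LYP-D3(BJ)/def2-SVP, with geometries and harmonic frequencies of that level, as ideal gases at 298.15 K and 1 atm each; in this class two molecules meet at the saddle point. From electronic to Gibbs free energy a barrier adds three changes: zero-point energy, thermal enthalpy, and entropy times minus the temperature. The barrier goes from 3.0 kcal/mol in electronic energy to 15.5 kcal/mol in free energy: by +12.5 kcal/mol. The entropy term alone comes to +12.0 kcal/mol: at the saddle point two molecules move as one unit, and free motion has turned into vibration. Four in five of 35 counted reactions of the class show a correction from +10.7 kcal/mol to +12.3 kcal/mol, median +11.8 kcal/mol; here it lies over that range. For a further reaction of the class: its electronic barrier plus 11.8 kcal/mol, margin 1.1 kcal/mol: enough in at least four of five counted reactions. Here: 14.8 kcal/mol by the sum, 15.5 kcal/mol by the calculation: 0.7 kcal/mol apart, inside the margin; the margin is the longer of that range's two sides from the median, so a reaction beyond the end nearer the median can still lie inside it.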